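`C[CH:7]([CH3:1])[S@@:9](C)=[N:4]C(=O)c1cccnc1`

Note to self, on the sulfur compound with the pyridine ring. S9 carries a methyl group and an isopropyl group, the latter bonded through C7, and S9 is double-bonded to N4. N4 carries a carbonyl group tied to a pyridine ring. C7 is the central carbon of the isopropyl group, and C1 is one of its two methyl carbons, with H1 on it. S9 and C1 both stand on C7, and N4 stands on S9, which places H1 and N4 within the same five atoms.

The step as drawn: `C[CH:7]([CH3:1])[S@@:9](C)=[N:4]C(=O)c1cccnc1>>C[CH:7]=[CH2:1].C[S:9][NH:4]C(=O)c1cccnc1`

As drawn, from left to right, this step is a syn elimination of a sulfilimine over five centres, the nitrogen taking the beta hydrogen, giving an alkene and a sulfenamide.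

Reading the two sides: H1-N4 forms, H1-C1 breaks, C7-S9 breaks, S9-N4 drops to a single bond, and C1-C7 rises to a double bond. The saddle point and the minima on both sides were optimised at B3LYP-D3(BJ)/def2-SVP, and every other level here is a single point on those geometries. How high is the barrier for this step? How far does that number differ from level to level? What does each level give for the reaction energy?

Unless the sentence names something else, read every energy as electronic energy at B3LYP-D3(BJ)/def2-SVP in the gas phase and every barrier as measured from the reactant at its lowest located minimum. The structures' own level gives a 23.5 kcal/mol barrier above the reactant at its lowest located minimum, in electronic energy at B3LYP-D3(BJ)/def2-SVP in the gas phase. Swapping the basis set alone, on those same geometries, yields a 26.8 kcal/mol barrier above the reactant at its lowest located minimum, in electronic energy at B3LYP-D3(BJ)/6-31G(d)//B3LYP-D3(BJ)/def2-SVP in the gas phase. Keeping the basis set of the geometry and changing the functional, one level has a 25.4 kcal/mol barrier above the reactant at its lowest located minimum, in electronic energy at PBE0-D3(BJ)/def2-SVP//B3LYP-D3(BJ)/def2-SVP in the gas phase. A second of that kind comes to a 28.2 kcal/mol barrier above the reactant at its lowest located minimum, in electronic energy at ωB97X-D/def2-SVP//B3LYP-D3(BJ)/def2-SVP in the gas phase. Two levels remain, each with a new functional and a new basis set. One of them has a 33.2 kcal/mol barrier above the reactant at its lowest located minimum, in electronic energy at M06-2X/def2-TZVP//B3LYP-D3(BJ)/def2-SVP in the gas phase. The other has a 34.2 kcal/mol barrier above the reactant at its lowest located minimum, in electronic energy at ωB97M-V/def2-TZVP//B3LYP-D3(BJ)/def2-SVP in the gas phase.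

Now the products, the alkene and the sulfenamide, against the reactant. The structures' own level has a reaction energy of 1.7 kcal/mol between the separate, relaxed molecules of the two sides, in electronic energy at B3LYP-D3(BJ)/def2-SVP in the gas phase. The basis-set swap has a reaction energy of 5.3 kcal/mol between the separate, relaxed molecules of the two sides, in electronic energy at B3LYP-D3(BJ)/6-31G(d)//B3LYP-D3(BJ)/def2-SVP in the gas phase. Next in line stands a reaction energy of 5.9 kcal/mol between the separate, relaxed molecules of the two sides, in electronic energy at PBE0-D3(BJ)/def2-SVP//B3LYP-D3(BJ)/def2-SVP in the gas phase. Its neighbour on the same basis set has a reaction energy of 1.1 kcal/mol between the separate, relaxed molecules of the two sides, in electronic energy at ωB97X-D/def2-SVP//B3LYP-D3(BJ)/def2-SVP in the gas phase. The remaining pair has a reaction energy of 4.3 kcal/mol between the separate, relaxed molecules of the two sides, in electronic energy at M06-2X/def2-TZVP//B3LYP-D3(BJ)/def2-SVP in the gas phase and a reaction energy of 5.2 kcal/mol between the separate, relaxed molecules of the two sides, in electronic energy at ωB97M-V/def2-TZVP//B3LYP-D3(BJ)/def2-SVP in the gas phase.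

Then the shifts of the barrier, in the same order of levels. For the basis-set swap, in electronic energy in the gas phase, the change from B3LYP-D3(BJ)/def2-SVP to B3LYP-D3(BJ)/6-31G(d)//B3LYP-D3(BJ)/def2-SVP raises the barrier, counted from the reactant at its lowest located minimum, by 3.3 kcal/mol. For the next functional, in electronic energy in the gas phase, the change from B3LYP-D3(BJ)/def2-SVP to PBE0-D3(BJ)/def2-SVP//B3LYP-D3(BJ)/def2-SVP raises the barrier, counted from the reactant at its lowest located minimum, by 1.9 kcal/mol. For its neighbour, in electronic energy in the gas phase, the change from B3LYP-D3(BJ)/def2-SVP to ωB97X-D/def2-SVP//B3LYP-D3(BJ)/def2-SVP raises the barrier, counted from the reactant at its lowest located minimum, by 4.7 kcal/mol. In the remaining pair, in electronic energy in the gas phase, the change from B3LYP-D3(BJ)/def2-SVP to M06-2X/def2-TZVP//B3LYP-D3(BJ)/def2-SVP raises the barrier, counted from the reactant at its lowest located minimum, by 9.7 kcal/mol. And for the final level, in electronic energy in the gas phase, the change from B3LYP-D3(BJ)/def2-SVP to ωB97M-V/def2-TZVP//B3LYP-D3(BJ)/def2-SVP raises the barrier, counted from the reactant at its lowest located minimum, by 10.7 kcal/mol.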